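At the reactant end of the path stand two partners, the azide `N#CCN=[N+]=[N-]` and the alkyne `C#CCOC(=O)OC`. Drawn with labels, the step is `N#CC[N:1]=[N+:6]=[N-:2].COC(=O)OC[C:4]#[CH:3]>>COC(=O)OC[c:4]1[n:2][n:6][n:1](CC#N)[cH:3]1`. The step drawn here, read from left to right, is a 1,3-dipolar cycloaddition of an azide to an alkyne.

Read the atoms off the drawing. In the azide, N1 carries the methylene group that leads to the cyano group, N6 is the central nitrogen with the formal positive charge, and N2 is the terminal nitrogen with the formal negative charge. In the alkyne, C3 is the terminal carbon and bears a hydrogen, while C4 bears the methylene group that leads through oxygen to the methyl carbonate. The drawing joins N1 to C3 and N2 to C4, so N1-C3 and N2-C4 are the two bonds that form, and no bond is drawn as breaking. The product holds a five-membered ring of three nitrogens and two carbons. In that ring N6 stands between N1 and N2, and C3 and C4 complete the circuit. C3-C4 is drawn as a triple bond in the alkyne, and N6-N2 as a double bond in the azide. The cyano group and the methyl carbonate stay outside the ring as drawn.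

The two pairs to watch are N1 with C3 and N2 with C4. Unless something else is named, barriers are counted from the complex of the two partners and given in electronic energy, in the gas phase, at B3LYP-D3(BJ)/def2-SVP. Bond orders are Wiberg bond orders in the IAO basis. How far apart do these pairs stand at a point on the climb, and what is the energy there? 24% of the way along the stretch of the path in which the bonds change, the electronic energy at B3LYP-D3(BJ)/def2-SVP in the gas phase lies 22.3 kcal/mol above the complex of the two partners; N1-C3 measures 2.25 Å (bond order 0.21), N2-C4 measures 2.28 Å (0.21).

Where does the transition state lie? The transition state is reached at 30% of the stretch of the path in which the bonds change. How high is it? The calculation gives a barrier of 22.7 kcal/mol at B3LYP-D3(BJ)/def2-SVP in the gas phase, in electronic energy, above the complex of the two partners. Beside it stands a barrier of 25.3 kcal/mol at ωB97M-V/def2-TZVP//B3LYP-D3(BJ)/def2-SVP in the gas phase, in electronic energy, above the complex of the two partners.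

How far have the two forming bonds come at that saddle point? Early or late is judged here by the bond orders: on average the two forming bonds have come 21% of their way at the transition state (early under 40%, late over 60%), which makes it early; the place on the way, in per cent of the stretch, is a second measure. Has either of them come further than the other there? N1-C3 and N2-C4 are about equally far along at the transition state.

Do N1-C3 and N2-C4 change together or one after the other? Along the path N1-C3 and N2-C4 change together. At what point of the stretch does each reach the middle of its change? N1-C3 reaches half of its change at 55% of the stretch of the path in which the bonds change, and N2-C4 reaches half of its change at 56% of that stretch.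

Now look once more at N1-C3 and N2-C4. 100% of the way along the stretch of the path in which the bonds change, the electronic energy at B3LYP-D3(BJ)/def2-SVP in the gas phase lies 47.0 kcal/mol below the complex of the two partners; N1-C3 measures 1.42 Å (bond order 1.19), N2-C4 measures 1.39 Å (1.26). From the point at 100% of that stretch the energy has 18.0 kcal/mol yet to fall to the minimum at the product end of the path. The calculation arrives at a -65.0 kcal/mol reaction energy at B3LYP-D3(BJ)/def2-SVP in the gas phase, in electronic energy, between the minima at the two ends of the path.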